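I read the groups first, in `C[C:3]1=[N+:5]([O-:8])CCC1.C/[CH:6]=[CH:7]\[N+](=O)[O-]>>C[C@:3]12CCC[N:5]1[O:8][C@H:6](C)[C@@H:7]2[N+](=O)[O-]`. C3 carries a methyl group and is double-bonded to N5. N5 bears a formal plus charge, and O8, bonded to it, bears a formal minus charge. The left-hand molecule has a ring of five atoms. On the alkene, C7 carries the nitro group and C6 carries a methyl group. Now I commit to the bonds. C3-C7 forms and O8-C6 forms. C3-N5 drops to a single bond. C7-C6 drops to a single bond.

As drawn, from left to right, this step is a 1,3-dipolar cycloaddition of a nitrone to an alkene.

Next I ask how high the climb is. The forecaster reasoned that the nitro group would narrow the orbital gap between dipole and alkene, and that this should keep the barrier low. The forecaster thought that the quaternary centre built at C3 and the substituents on both alkene carbons would push back against that. Then I ask where the step should end. The forecaster reasoned that two pi bonds would become two sigma bonds. It expected a clearly exothermic step with a stable fused bicycle at the end. Some of that gain should go back to the quaternary centre and the bicycle.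

Now I need numbers, and I fix the convention: unless the sentence names something else, read every energy as electronic energy at ωB97M-V/def2-TZVP on geometries from B3LYP-D3(BJ)/def2-SVP in the gas phase and every barrier as measured from the separated molecules. The path computed for this step runs through the exo saddle point, though the endo one is lower in energy. The calculation finds a barrier of 4.1 kcal/mol at ωB97M-V/def2-TZVP//B3LYP-D3(BJ)/def2-SVP in the gas phase, in electronic energy, above the separated molecules. As for the barrier, the blind forecast of 14.0 kcal/mol for the barrier in electronic energy above the separated molecules at ωB97M-V/def2-TZVP//B3LYP-D3(BJ)/def2-SVP in the gas phase lies 9.9 kcal/mol over the calculated value.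

That is the bare electronic energy, and I go on from it one kind at a time. Zero-point energy is the energy that a molecule's vibrations keep even in their lowest state. With that term in place I have a barrier of 6.1 kcal/mol at ωB97M-V/def2-TZVP//B3LYP-D3(BJ)/def2-SVP in the gas phase, in electronic energy with zero-point energy, above the separated molecules. Enthalpy comes next, with a barrier of 5.1 kcal/mol at ωB97M-V/def2-TZVP//B3LYP-D3(BJ)/def2-SVP in the gas phase, in enthalpy, above the separated molecules. Free energy brings me to a barrier of 20.8 kcal/mol at ωB97M-V/def2-TZVP//B3LYP-D3(BJ)/def2-SVP in the gas phase, in free energy (harmonic, 1 atm), above the separated molecules. Treating the low modes after Grimme, I arrive at a barrier of 20.6 kcal/mol at ωB97M-V/def2-TZVP//B3LYP-D3(BJ)/def2-SVP in the gas phase, in free energy (low modes after Grimme, 1 atm), above the separated molecules. I change the standard state now and return to the harmonic treatment, and I have a barrier of 18.9 kcal/mol at ωB97M-V/def2-TZVP//B3LYP-D3(BJ)/def2-SVP in the gas phase, in free energy (harmonic, 1 M), above the separated molecules. The low modes after Grimme on that same standard state give a barrier of 18.7 kcal/mol at ωB97M-V/def2-TZVP//B3LYP-D3(BJ)/def2-SVP in the gas phase, in free energy (low modes after Grimme, 1 M), above the separated molecules.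

My remaining question is where the step leads. The step has a -18.7 kcal/mol reaction energy at ωB97M-V/def2-TZVP//B3LYP-D3(BJ)/def2-SVP in the gas phase, in electronic energy, between the minima at the two ends of the path. It also has a -9.0 kcal/mol reaction energy at B3LYP-D3(BJ)/def2-SVP in the gas phase, in electronic energy, between the minima at the two ends of the path. The two sides show a -30.4 kcal/mol reaction energy at ωB97M-V/def2-TZVP//B3LYP-D3(BJ)/def2-SVP in the gas phase, in electronic energy, between the separate, relaxed molecules of the two sides. The blind forecast of -27.0 kcal/mol for the reaction energy in electronic energy between the separate, relaxed molecules of the two sides at ωB97M-V/def2-TZVP//B3LYP-D3(BJ)/def2-SVP in the gas phase lies 3.4 kcal/mol over the calculated value.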